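The cyclopropyl member: `C/[C:8]([CH3:4])=[CH:2]/[CH:3]=[N:6]/C1CC1>>C[C:8](=[CH2:4])/[CH:2]=[CH:3]\[NH:6]C1CC1`. The 3-cyanophenyl member: `C/[C:8]([CH3:4])=[CH:2]/[CH:3]=[N:6]/c1cccc(C#N)c1>>C[C:8](=[CH2:4])/[CH:2]=[CH:3]\[NH:6]c1cccc(C#N)c1`.

Read from left to right, both reactions drawn here are of one class: each is a [1,5] sigmatropic shift of hydrogen from a methyl group, cis to the imine carbon and facing the lone pair of nitrogen, to the nitrogen of a 1-azadiene, giving a dienamine.

What stays the same in both reactions is the five-atom chain and everything that happens on it. C8 carries two methyl groups, one of them labelled C4, and a double bond to C2; C2 is joined by a single bond to C3, and C3 is double-bonded to N6. In the cyclopropyl member and the 3-cyanophenyl member alike, the H4-N6 bond forms and the H4-C4 bond breaks. The chain rearranges its bonds as drawn: C4-C8 rises to a double bond, C8-C2 drops to a single bond, C2-C3 rises to a double bond and C3-N6 drops to a single bond. The one thing changed is the group on N6, and N6 is itself a reacting atom, the one that takes on H4. In the cyclopropyl member that group is a three-membered carbon ring, attached through one ring carbon. In the 3-cyanophenyl member it is a benzene ring, also attached through one ring carbon, with a cyano group at the ring position meta to that carbon. Each product has a methylene end at C4, a methyl group on C8, and an amine nitrogen N6 carrying the former H4, C3 and the group.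

A barrier means, for both members, the height above the reactant at its lowest located minimum; the energies at both levels rest on the geometries optimised at B3LYP-D3(BJ)/def2-SVP; the kind of energy and the medium stay the same throughout: electronic energy, in the gas phase; no lower barrier is named where the two lie within 1.0 kcal/mol.

At B3LYP-D3(BJ)/def2-SVP the calculation gives 28.6 kcal/mol for the cyclopropyl member and 25.4 kcal/mol for the 3-cyanophenyl member: the two lie 3.2 kcal/mol apart, and the 3-cyanophenyl member has the lower barrier.

The cyclopropyl member comes to a barrier of 32.4 kcal/mol at ωB97M-V/def2-TZVP, the 3-cyanophenyl member to one of 29.3 kcal/mol; between the two lies a gap of 3.1 kcal/mol, the 3-cyanophenyl member being the lower.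

Going from B3LYP-D3(BJ)/def2-SVP to ωB97M-V/def2-TZVP, the barrier of the cyclopropyl member moves by +3.8 kcal/mol, that of the 3-cyanophenyl member by +3.9 kcal/mol: the gap (the 3-cyanophenyl member's barrier less the cyclopropyl member's) goes from -3.2 kcal/mol to -3.1 kcal/mol and so moves by 0.1 kcal/mol.

For the 59 pairs counted in this class, which 47 reactions make up, a barrier's move has a median size of 3.9 kcal/mol, a gap's move one of 0.3 kcal/mol, and eight of ten gaps move by no more than 0.8 kcal/mol; 44 of the pairs have a gap that is called at B3LYP-D3(BJ)/def2-SVP: at ωB97M-V/def2-TZVP the order is kept in 39 of these, turned round in none and too close to call in 5; this pair is one of those counted.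

As for a further pair of this class, take the gap at B3LYP-D3(BJ)/def2-SVP as the estimate of the gap at ωB97M-V/def2-TZVP, usually to within 0.8 kcal/mol; against a gap's 0.3 kcal/mol, a barrier's own median move is 3.9 kcal/mol: twice as much or more; these numbers are on the change of level alone, not on how true either level is.

Worked on this pair: a move of 0.1 kcal/mol, within the allowance of 0.8 kcal/mol; the 3-cyanophenyl member has the lower barrier at B3LYP-D3(BJ)/def2-SVP and at ωB97M-V/def2-TZVP alike: the order holds.

How often such an estimate holds was counted on some computed cases of the class; for further cases it may hold less often.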